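`COC(=O)C[C:3]1=[CH:5][CH2:9]N(C)[CH2:6]1`

The bond to be made is H9-H6, which forms in the reaction `COC(=O)C[C:3]1=[CH:5][CH2:9]N(C)[CH2:6]1>>COC(=O)C[c:3]1[cH:5][cH:9]n(C)[cH:6]1.[H][H]`. The bonds to be broken are H9-C9 and C6-H6. As drawn, from left to right, this step is a loss of dihydrogen from a five-membered ring (a 1,4-elimination across the ring). The reactant `COC(=O)C[C:3]1=[CH:5][CH2:9]N(C)[CH2:6]1` is a five-membered ring of four carbon atoms and one nitrogen atom. Read round the ring from the nitrogen, the carbon atoms are C9, C5, C3 and C6, and C6 closes the ring back onto the nitrogen. The nitrogen bears a methyl group, and its two ring neighbours are C9 and C6. The ring holds one double bond, between C3 and C5. C5 carries one hydrogen. C3 carries no hydrogen; its substituent is a methylene group attached to a methyl ester. C9 and C6 are both ring methylene carbons: C9 holds H9 and a second hydrogen, and C6 holds H6 and a second hydrogen. H9 and H6 thus stand on the two carbons bonded to the nitrogen, at the two ends of the chain C9, C5, C3, C6. The ester group, its methylene link to C3 and the methyl group on the nitrogen are the same on both sides of the reaction. The H9-C9 bond breaks, C6-H6 breaks, and H9 and H6 leave as the dihydrogen molecule `[H][H]`. In the ring, C9-C5 rises to a double bond, C3-C6 rises to a double bond, and C5-C3 drops to a single bond. The product `COC(=O)C[c:3]1[cH:5][cH:9]n(C)[cH:6]1` is a pyrrole with these two new double bonds, in which C9 and C6 each now bear one hydrogen. Both barriers count from the reactant at its lowest located minimum, at B3LYP-D3(BJ)/def2-SVP in the gas phase, with geometries and harmonic frequencies of that level; in this class one molecule passes through the saddle point. Zero-point energy is what a molecule's vibrations keep at absolute zero; a barrier takes in its change from starting point to saddle point. A correction of -4.3 kcal/mol leads from 45.9 kcal/mol in electronic energy to 41.6 kcal/mol with zero-point energy. Four in five of 159 counted reactions of the class show a correction from -5.1 kcal/mol to -4.5 kcal/mol, median -4.6 kcal/mol. Among these reactions a correction of -4.6 kcal/mol brought the electronic barrier to the one with zero-point energy, within a margin of 0.5 kcal/mol, in at least four cases in five. For this reaction the median correction gives 41.3 kcal/mol, the computed barrier 41.6 kcal/mol: a gap of 0.3 kcal/mol, inside the margin.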